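Which bonds change when a nitrile sulfide with a propyl chain meets propene, and how high is the barrier of that step?

In `CCC[C:3]#[N+:7][S-:6].C[CH:2]=[CH2:5]>>CCC[C:3]1=[N:7][S:6][C@@H:2](C)[CH2:5]1`, a propyl chain sits on C3, and C3 is triple-bonded to N7. N7 carries the formal plus charge and is bonded to S6, the terminal atom of the unit, which carries the formal minus charge. C3 bears no hydrogen, and neither does S6. In the partner `[CH2:5]=[CH:2]C`, C2 and C5 are joined by a double bond. C2 carries a methyl group and one hydrogen, and C5 is the methylene end with two hydrogens.

The product `CCC[C:3]1=[N:7][S:6][C@@H:2](C)[CH2:5]1` contains every atom of both partners, and no hydrogen has moved. Reading around its ring gives C3, N7, S6, C2 and C5, and C5 is bonded back to C3, so the ring has five atoms. Two bonds form: C3-C5 joins the carbon end of the unit to the methylene end of propene, and S6-C2 joins the sulfur end to the carbon that bears the methyl group. C3-N7 drops to a double bond. C5-C2 drops to a single bond. The nitrogen-sulfur link is a single bond on both sides of the arrow, and the product as drawn has no formal charges. The propyl chain remains on C3, which is now a ring carbon. The methyl group remains on C2, which is now a stereocentre bonded to sulfur, to the ring methylene, to the methyl carbon and to hydrogen, with one configuration drawn.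

What does the calculation give for the barrier of this step?

Each number in a solvent rests on single points at the gas-phase geometries, in electronic energy at B3LYP-D3(BJ)/def2-SVP, and is set against the gas phase; the barrier is counted from the complex of the two partners; up to 0.5 kcal/mol counts as about the same.

For this step the calculation finds a barrier of 11.8 kcal/mol in the gas phase.

The saddle point on this path links the complex of `CCCC#[N+][S-]` and `C=CC` with `CCCC1=NS[C@@H](C)C1`.

With the conductor-like model, acetonitrile raises the barrier by 1.2 kcal/mol; toluene raises it by 0.7 kcal/mol.

With SMD, acetonitrile raises the barrier by 1.2 kcal/mol; toluene raises it by 0.7 kcal/mol.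

Which of the two continuum models is used, the conductor-like one or SMD, moves the barrier by no more than 0.5 kcal/mol for either solvent.

By charge is meant the IAO charge.

The labelled atoms are C3, N7 and S6 of the nitrile sulfide unit and C2 and C5 of the propene double bond; at them C3-C5 and S6-C2 form, C3-N7 drops to a double bond and C5-C2 drops to a single bond.

Signs aside, the labelled atoms bear about as much charge at the transition state as at the reactant end of the path.

In every 100 steps computed alike whose labelled atoms bear about as much charge, signs aside, at the transition state, acetonitrile in the conductor-like model lowers the barrier in 47, raises it in 18 and leaves it about the same in 35: this step belongs to the 18 with the higher barrier; in SMD acetonitrile raises this step's barrier.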